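At the reactant end of the path, before any bond has started to change, two molecules are present with no bond between them: `CC(C)/[CH:2]=[S+:9]/[O-:3].CCCC[C:7]#[CH:6]>>CCCC[C:7]1=[CH:6][O:3][S:9][C@H:2]1C(C)C`.

The step drawn here, read from left to right, is a 1,3-dipolar cycloaddition of a sulfine (a thiocarbonyl oxide) to an alkyne.

What is the molecule on the left? `CC(C)/[CH:2]=[S+:9]/[O-:3]` is the sulfine. Its three reacting atoms run in a chain: C2, S9, O3. C2 is doubly bonded to S9, and S9 is singly bonded to O3. The formal plus charge stands on S9, the formal minus charge on O3.

What sits on those three atoms? C2 carries one hydrogen and an isopropyl group, so the branching carbon of that group stands directly next to a reacting atom. S9 has C2 and O3 as its two neighbours, and O3 is bonded to S9 alone.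

What is the other molecule? `CCCC[C:7]#[CH:6]` is an alkyne with its triple bond at the end of the chain. C6 is the terminal carbon and carries one hydrogen. C7 is the internal carbon and carries a straight butyl chain, joined to it through a methylene end.

Which new bonds does the drawing ask for? Two bonds form, each linking an atom of the sulfine to an atom of the alkyne. C2-C7 forms between the carbon that bears the isopropyl group and the carbon that bears the butyl chain. O3-C6 forms between the oxygen and the terminal carbon.

What becomes of the bonds already there? C2-S9 drops to a single bond. C7-C6 drops to a double bond. S9-O3 is drawn as a single bond on both sides of the reaction. Each of these three bonds still joins the same two atoms in the product.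

What does the step make? The product `CCCC[C:7]1=[CH:6][O:3][S:9][C@H:2]1C(C)C` is a five-membered ring, uncharged as drawn. Going round it, C7 is doubly bonded to C6, C6 is bonded to O3, O3 to S9, S9 to C2, and C2 back to C7. The butyl chain stays on C7 and the hydrogen on C6. C2 keeps its hydrogen and its isopropyl group, and it is drawn with a defined configuration.

What links the atoms at the saddle point? There the reacting atoms C2, S9, O3, C6 and C7 form a ring of five atoms.

A bond's progress is the share made of its change in Wiberg bond order from end to end of the path; the energies, electronic, in the gas phase, at B3LYP-D3(BJ)/def2-SVP, count from the complex of the two partners. The step has a barrier of 19.4 kcal/mol and a reaction energy of -57.2 kcal/mol. At the saddle point C2-C7 measures 2.26 Å (bond order 0.33) and O3-C6 measures 2.11 Å (bond order 0.32).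

There the two forming bonds have come 31% of their way on the mean; in its class, 405 steps computed alike, the median is 30% and eight of ten lie between 28% and 31%: this step lies at the upper edge of that span, within a point of its end. These steps split at their median reaction energy, -57.5 kcal/mol: the more downhill half has its saddle points at a median of 29%, the other half at 30%: within a point of each other: in this class the two halves do not part; this step is of the less downhill half. Beside two other classes computed alike, from the most downhill on, each with its median reaction energy and the median of how far the bonds have come at its saddle points: this step's class, 405 steps: -57.5 kcal/mol, 30%; a [2+2] cycloaddition of a ketene with an alkene to a cyclobutanone, 53 steps: -28.4 kcal/mol, 41%; an ester pyrolysis (syn elimination of an acid from a carboxylic or carbonic ester), 54 steps: +9.6 kcal/mol, 53%. A next step of this step's class has 2 points to allow for around the class's median: eight of ten or more of its steps keep within that. Oxidised sulfur needs a larger basis than def2-SVP. With the geometries unchanged, a better level, ωB97M-V/def2-TZVP, gives this step a barrier of 26.8 kcal/mol and a reaction energy of -47.2 kcal/mol. At ωB97M-V/def2-TZVP the median reaction energy for this step's class would be about -50 kcal/mol in place of -57.5 kcal/mol.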